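Both reactions use the same aldehyde and the same chain of three atoms, carbon, nitrogen and sulfur, and both close the same kind of ring. As I read the drawings, the hydrogen member is `[CH:1]#[N+:7][S-:3].C[CH:4]=[O:8]>>C[C@@H:4]1[S:3][N:7]=[CH:1][O:8]1` and the methyl member is `C[C:1]#[N+:7][S-:3].C[CH:4]=[O:8]>>C[C:1]1=[N:7][S:3][C@H:4](C)[O:8]1`. The drawn product is a five-membered ring. The aldehyde oxygen O8 goes to the chain carbon C1, and the chain sulfur S3 goes to the aldehyde carbon C4. The new bonds are C1-O8 and S3-C4. O8-C4 drops to a single bond, and the drawn triple bond C1-N7 ends as a double bond. The starting chain carries a formal plus on N7 and a formal minus on S3, and the product carries neither.

One thing differs: the group on C1, hydrogen in one member and methyl in the other. The change therefore sits directly on an atom that gains a bond. What does swapping that group do to the barrier? What charge sits at each end of C1-O8 at the transition state? How evenly do the bonds change, and where does the step end?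

Energies come into it here, and energies are given in electronic energy at ωB97M-V/def2-TZVP//B3LYP-D3(BJ)/def2-SVP in the gas phase, unless something else is named, and a barrier is counted from the separated molecules. In the calculation, going from the hydrogen member to the methyl member lowers the barrier in electronic energy above the separated molecules at ωB97M-V/def2-TZVP//B3LYP-D3(BJ)/def2-SVP in the gas phase by 2.5 kcal/mol, from 6.2 kcal/mol to 3.7 kcal/mol.

Now for the transition states themselves. For charges and for how far a bond has changed, by bond order is meant the Wiberg bond order in the IAO basis, by charge the IAO charge, at B3LYP-D3(BJ)/def2-SVP. In the optimised structures, the transition state is early in both members.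

The group stands on C1. The bond to ask about next is C1-O8, starting from its carbon end. There, the charge on C1 at the transition state of the methyl member, 0.25 e, is more positive than that at the transition state of the hydrogen member, 0.07 e. At its oxygen end, the charge on O8 at the transition state of the methyl member, -0.44 e, is more negative than that at the transition state of the hydrogen member, -0.41 e.

Then comes the sulfur side of the ring, along with the overall progress of the new bonds. Here the two members are about the same in the mean share of their change in bond order that the two forming bonds have made, the charge on S3 and the charge on C4, all at the transition state.

Turning to the balance between the bonds, the synchronicity at the transition state of the methyl member, 0.84, is smaller than that at the transition state of the hydrogen member, 0.93.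

With the ring closed at the end of the step, the reaction energy in electronic energy between the separate, relaxed molecules of the two sides at ωB97M-V/def2-TZVP//B3LYP-D3(BJ)/def2-SVP in the gas phase for the hydrogen member, -42.4 kcal/mol, is lower than that for the methyl member, -40.9 kcal/mol.

For a second look at the barriers, the barrier in electronic energy above the separated molecules at B3LYP-D3(BJ)/def2-SVP in the gas phase for the methyl member, 1.6 kcal/mol, is lower than that for the hydrogen member, 3.8 kcal/mol.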